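You asked: what does swapping the chlorine on the alkyne for a bromine do to this cycloaddition? Let us begin with the drawings, before any number.

One partner is the nitrile sulfide `COCc1ccc([C:1]#[N+:9][S-:7])cc1`. Its C1 carries the aryl ring and is triply bonded to N9, and N9 in turn carries S7. The other partner is a haloacetylene: `[CH:8]#[C:2]Cl` in the chloro member and `[CH:8]#[C:2]Br` in the bromo member. Its C2 holds the halogen and its C8 holds a hydrogen. Two bonds form, C1-C2 and S7-C8, and these close the isothiazole ring of the product. The one thing that varies is the group on C2. That group therefore sits directly on an atom that takes a new bond, and nothing else differs between the two reactions.

What might one make of that from the structures alone? The forecaster reasoned that the sulfur end of the nitrile sulfide would be the nucleophilic one. It expected the filled orbital of that partner and the empty orbital of the alkyne to govern the reaction. The forecaster argued that either halogen would pull electron density from the triple bond and lower that empty orbital. The forecaster judged that the diffuse lone pairs of bromine would donate less into the triple bond than those of chlorine. The forecaster expected the bromoalkyne to be the slightly better acceptor. The forecaster expected the bromo member to have the lower barrier. The forecaster also guessed the size of the gap between the two.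

Now for the calculation: barriers are counted from the separated molecules; unless something else is named they are given in electronic energy, in the gas phase, at ωB97M-V/def2-TZVP//B3LYP-D3(BJ)/def2-SVP. The blind forecast that the bromo member would have the lower barrier holds: the barrier in electronic energy above the separated molecules at ωB97M-V/def2-TZVP//B3LYP-D3(BJ)/def2-SVP in the gas phase for the bromo member, 11.0 kcal/mol, is lower than that for the chloro member, 12.3 kcal/mol. Set side by side, the barrier in electronic energy above the separated molecules at ωB97M-V/def2-TZVP//B3LYP-D3(BJ)/def2-SVP in the gas phase of the bromo member lies 1.3 kcal/mol below that of the chloro member. As for the size of that gap, the blind forecast of 0.7 kcal/mol for the gap by which the bromo member would lie below the other, both barriers taken in electronic energy above the separated molecules at ωB97M-V/def2-TZVP//B3LYP-D3(BJ)/def2-SVP in the gas phase, came out 0.6 kcal/mol too small, which counts as a hit.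

Next, let us look inside each transition state, bond by bond. Bond orders are Wiberg bond orders in the IAO basis and charges are IAO charges, at B3LYP-D3(BJ)/def2-SVP. The transition state is early in both members. The bond that touches the varied carbon is C1-C2, and its partner in the ring closure is S7-C8, so we take these two as a pair in each member. S7-C8 and C1-C2 are about equally far along at the transition state of the chloro member, and S7-C8 and C1-C2 are about equally far along at the transition state of the bromo member. Comparing the members atom by atom, the two members are about the same in the share of its change in bond order that C1-C2 has made, the share of its change in bond order that S7-C8 has made, the charge on C1, the charge on S7 and the charge on C8, all at the transition state. That leaves the carbon holding the halogen, where the charge on C2 at the transition state of the bromo member, -0.22 e, is more negative than that at the transition state of the chloro member, -0.16 e.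

Where does the step end? It ends at the products `COCc1ccc(-c2nscc2Cl)cc1` and `COCc1ccc(-c2nscc2Br)cc1`, and for these two the reaction energy in electronic energy between the separate, relaxed molecules of the two sides at ωB97M-V/def2-TZVP//B3LYP-D3(BJ)/def2-SVP in the gas phase for the chloro member, -90.2 kcal/mol, and that for the bromo member, -89.8 kcal/mol, are about the same.

One question remains for you to weigh: how do the barriers look with the method that supplied the geometries? Here the barrier in electronic energy above the separated molecules at B3LYP-D3(BJ)/def2-SVP in the gas phase for the chloro member, 8.5 kcal/mol, and that for the bromo member, 7.6 kcal/mol, are about the same.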